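In the drawn reactant `C[C@@:8]1(c2ccc(C#N)cc2)[CH2:5][C:6](=O)[O:4]1`, C8 carries a methyl group and an aryl ring with a cyano group in the para position, and C8 is also bonded to the ring oxygen O4. C5 is a plain methylene between C8 and C6, and C6 is the carbonyl carbon, bonded to O4 as well. The molecule is a cyclic ester with a four-membered ring. The reaction takes this ring apart into the alkene `[CH2:5]=[C:8](C)c1ccc(C#N)cc1` and carbon dioxide, `O=[C:6]=[O:4]`. C5-C6 breaks and C8-O4 breaks, C5-C8 rises to a double bond, and O4-C6 gains double-bond character. The methyl group and the aryl ring stay on C8, so they end up on the inner alkene carbon. C5 becomes the methylene end of the alkene, and C6 leaves with O4 as carbon dioxide. Which of the two breaking bonds goes first, and what does the whole event cost?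

The forecaster reasoned that both bonds would go in one event, but unequally. The forecaster reasoned that stretching C8-O4 would put positive character on C8. That carbon should be helped by its methyl group and its aryl ring, even with the cyano group taking some of that help away. The forecaster argued that stretching C5-C6 would instead put negative character on C5, which would have nothing to stabilise it. It reasoned that C8-O4 should therefore change before C5-C6, and that C5-C6 should break only past the saddle point. It reasoned that so uneven a change should give the path two stages. The forecaster reasoned that opening the ring and forming carbon dioxide should release energy, and that this should place the transition state early. A barrier height was guessed as well, from the help expected at C8.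

Now for the walk along the path, from the reactant end to the product end. For all that comes next, unless something else is named, an energy here is an electronic energy at B3LYP-D3(BJ)/def2-SVP in the gas phase, and a barrier is counted from the minimum at the reactant end of the path. Bond orders are Wiberg bond orders in the IAO basis. The two ring bonds that have to go are the things to watch. At 4% of the stretch of the path in which the bonds change the electronic energy at B3LYP-D3(BJ)/def2-SVP in the gas phase is 9.3 kcal/mol above the minimum at the reactant end of the path, with C5-C6 at 1.52 Å (bond order 0.94), C8-O4 at 1.67 Å (0.77).

How far along does the top of the climb come? The transition state lies at 55% of the stretch of the path in which the bonds change. The blind forecast that the transition state would be early does not hold: judged by how far the bond changes have come, the transition state is central. And how high is that top? The saddle point carries a barrier in electronic energy above the minimum at the reactant end of the path at B3LYP-D3(BJ)/def2-SVP in the gas phase that comes to 33.2 kcal/mol. Right beside it stands a barrier in electronic energy above the minimum at the reactant end of the path at ωB97M-V/def2-TZVP//B3LYP-D3(BJ)/def2-SVP in the gas phase that comes to 39.2 kcal/mol. On the height, the blind forecast of 33.0 kcal/mol for the barrier in electronic energy above the minimum at the reactant end of the path at B3LYP-D3(BJ)/def2-SVP in the gas phase was 0.2 kcal/mol too low, which counts as a hit.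

Do the two ring bonds change together, or one after the other? Now the sequence. The blind forecast that C8-O4 would change before C5-C6 along the path holds: along the path C8-O4 changes before C5-C6. The saddle point itself offers a direct comparison. At the transition state, C5-C6 is less advanced than C8-O4. Each bond also has its own midpoint on the path. C8-O4 reaches half of its change at 38% of the stretch of the path in which the bonds change, and C5-C6 reaches half of its change at 63% of that stretch.

Then on toward the product end, with the same two ring bonds to read again. At 76% of the stretch of the path in which the bonds change the electronic energy at B3LYP-D3(BJ)/def2-SVP in the gas phase is 22.9 kcal/mol above the minimum at the reactant end of the path, with C5-C6 at 1.98 Å (bond order 0.27), C8-O4 at 2.35 Å (0.03). As for the shape of the path, the blind forecast that the path would run in two stages does not hold: the path has a single stage.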